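What can be read off the drawings alone, with no number in hand? One partner is `[CH2:6]=[O:8]`: its carbon C6 carries two hydrogens and is doubly bonded to O8. The other partner is `C[C:1]([CH3:5])=[C:3]=N`. Its carbon C1 bears two methyl groups, one of which is C5 with the hydrogen H5, and C1 is doubly bonded to C3, which in turn is doubly bonded to nitrogen. The product is `[H]/N=[C:3](\[CH2:6][OH:8])[C:1](=[CH2:5])C`. Comparing the two sides, C6-C3 forms, O8-H5 forms and C5-H5 breaks. C3-C1 drops to a single bond, C1-C5 rises to a double bond, and C6-O8 drops to a single bond. The reacting atoms C6, C3, C1, C5, H5 and O8 form a ring of six atoms at the transition state.

What would somebody say who had only these drawings? The forecaster reasoned that C3 should be a poor attacking end toward C6, so the barrier should stay in the ordinary range of thermal reactions of this kind. It reasoned that the small carbonyl partner should be very reactive and that the methyl hydrogens should be easy to reach. The forecaster judged that these points should balance into one definite height above the complex. For the hydrogen, the forecaster expected C5-H5 to change before O8-H5. The forecaster thought that heat should be released while the cumulated unit would need much reorganising, so the transition state should be central. It expected a single stage, with the carbon-carbon bond making and the hydrogen transfer coupled.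

Now the path itself, and two conventions have to be known beforehand. On energies, barriers are counted from the complex of the two partners; unless something else is named they are given in electronic energy, in the gas phase, at B3LYP-D3(BJ)/def2-SVP. On the electronic bookkeeping, charges are IAO charges and bond orders are Wiberg bond orders in the IAO basis.

Where do the three bonds that form or break stand at the reactant end of the stretch? In the calculation, 3% into the stretch of the path in which the bonds change, the electronic energy at B3LYP-D3(BJ)/def2-SVP in the gas phase stands at 9.4 kcal/mol above the complex of the two partners; C6-C3 is 2.41 Å long (bond order 0.09), O8-H5 is 1.91 Å long (0.04), C5-H5 is 1.11 Å long (0.89).

How high is the top? The computed path passes over a barrier of 26.7 kcal/mol in electronic energy above the complex of the two partners at B3LYP-D3(BJ)/def2-SVP in the gas phase. A second level on the same geometry gives a barrier of 31.0 kcal/mol in electronic energy above the complex of the two partners at ωB97M-V/def2-TZVP//B3LYP-D3(BJ)/def2-SVP in the gas phase. As to the height, the blind forecast of 28.0 kcal/mol for the barrier in electronic energy above the complex of the two partners at B3LYP-D3(BJ)/def2-SVP in the gas phase came out 1.3 kcal/mol too high, which counts as a hit.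

Where on the stretch does that top lie? The answer is that the transition state lies at 46% of the stretch of the path in which the bonds change. The blind forecast that the transition state would be central holds: judged by how far the bond changes have come, the transition state is central.

Does the carbon-carbon bond go its own way, apart from the hydrogen? Going by the bond orders, along the path C6-C3 and O8-H5 change together, and along the path C6-C3 and C5-H5 change together. Within the hydrogen transfer itself, at the transition state, C5-H5 and O8-H5 are about equally far along. Turning to the sequence of the two bonds to H5: the blind forecast that C5-H5 would change before O8-H5 along the path stays open: the calculation does not settle it. On the number of stages, the forecast that the path would run in one stage holds: the path has a single stage.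

What remains to be checked is the product end, where the former H5 sits on O8 and C6 on C3. There, 99% into the stretch of the path in which the bonds change, the electronic energy at B3LYP-D3(BJ)/def2-SVP in the gas phase stands at 10.8 kcal/mol below the complex of the two partners; C6-C3 is 1.54 Å long (bond order 0.96), O8-H5 is 0.97 Å long (0.80), C5-H5 is 1.96 Å long (0.05).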